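`FC(F)(F)c1ccc([N:5]=[N+:4]=[N-:6])cc1.OC[C:2]#[CH:3]`

Two bonds have to be made in this step, N5-C2 and N6-C3, and none is marked as broken. The partners are the aryl azide `FC(F)(F)c1ccc([N:5]=[N+:4]=[N-:6])cc1` and the alkyne `OC[C:2]#[CH:3]`. N5 is the azide nitrogen that carries the ring with the trifluoromethyl group, N4 is the central nitrogen, and N6 is the terminal one. In the alkyne, C2 bears the hydroxymethyl group and C3 bears a hydrogen. Joining N5 to C2 and N6 to C3 closes a five-membered ring, giving `OC[c:2]1[n:5](-c2ccc(C(F)(F)F)cc2)[n:4][n:6][cH:3]1`, in which the hydroxymethyl carbon stands next to the nitrogen that holds the aryl group. As drawn, the triple bond C2-C3 becomes a ring bond of the product.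

The saddle point and the minima on both sides were optimised at B3LYP-D3(BJ)/def2-SVP in the gas phase; every other level treated below is a single point on those same structures. What remains open is how high the barrier is, and by how much the number differs once the level is changed. On conventions, barriers are counted from the separated molecules; unless something else is named they are given in electronic energy, in the gas phase, at B3LYP-D3(BJ)/def2-SVP. For the geometry's own level the calculation finds a barrier of 9.8 kcal/mol in electronic energy above the separated molecules at B3LYP-D3(BJ)/def2-SVP in the gas phase. The accompanying quantity for the whole step is a reaction energy in electronic energy between the separate, relaxed molecules of the two sides at B3LYP-D3(BJ)/def2-SVP in the gas phase that comes to -73.9 kcal/mol.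

What does the next level give for the same approach of the two molecules? The single points yield a barrier of 20.2 kcal/mol in electronic energy above the separated molecules at M06-2X/def2-TZVP//B3LYP-D3(BJ)/def2-SVP in the gas phase. Stated as a shift, going from B3LYP-D3(BJ)/def2-SVP to M06-2X/def2-TZVP//B3LYP-D3(BJ)/def2-SVP, in electronic energy in the gas phase, raises the barrier, counted from the separated molecules, by 10.4 kcal/mol. For the ring closure itself this level returns a reaction energy in electronic energy between the separate, relaxed molecules of the two sides at M06-2X/def2-TZVP//B3LYP-D3(BJ)/def2-SVP in the gas phase that comes to -69.2 kcal/mol.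

The remaining level comes with a barrier of 19.5 kcal/mol in electronic energy above the separated molecules at ωB97X-D/def2-TZVP//B3LYP-D3(BJ)/def2-SVP in the gas phase. Beside it stands a reaction energy in electronic energy between the separate, relaxed molecules of the two sides at ωB97X-D/def2-TZVP//B3LYP-D3(BJ)/def2-SVP in the gas phase that comes to -71.7 kcal/mol. Against the geometry's own level, going from B3LYP-D3(BJ)/def2-SVP to ωB97X-D/def2-TZVP//B3LYP-D3(BJ)/def2-SVP, in electronic energy in the gas phase, raises the barrier, counted from the separated molecules, by 9.6 kcal/mol.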